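On seeing `C[C:1]1=[N+:4]([O-:7])CCC1.CO/[CH:9]=[CH:5]/C>>CO[C@@H:9]1[O:7][N:4]2CCC[C@:1]2(C)[C@H:5]1C`, the forecaster thought that both molecules were electron-rich and that their interaction would not be strongly polarized. As drawn, from left to right, this step is a 1,3-dipolar cycloaddition of a nitrone to an alkene. Partner A is `C[C:1]1=[N+:4]([O-:7])CCC1`, which bears C1, N4 and O7, and partner B is `C/[CH:5]=[CH:9]/OC`, which bears C5 and C9.

What can be read off the drawing before anything is estimated? C1 carries a methyl group and stands in a five-membered ring with N4, and N4 carries O7. On the alkene, C9 carries the methoxy group and C5 carries a methyl group. Two bonds form, C1-C5 and O7-C9, and a new five-membered ring closes through C1, N4, O7, C9 and C5. C1-N4 drops to a single bond, and so does C5-C9.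

What would a reader with only these drawings have to settle? Three things remain open: how high the barrier would be, how long the two forming bonds would be at the saddle point, and where along the path that saddle point would lie.

For the barrier, the forecaster reasoned that the methyl group on C1 would add some cost. It reasoned that the rigid ring would ease the closure. The lengths came from a different argument. The forecaster reasoned that the methoxy group would make C9 the electrophilic end of the alkene. O7-C9 should therefore be the shorter of the two forming bonds. C1-C5 should be the longer one because it would form at a quaternary centre. As to the position of the saddle point, the forecaster thought that the two bonds would form in a concerted way. It reasoned that the overall exothermicity would pull the geometry toward the reactant side. It concluded that the transition state would be early.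

Each of these claims needs a number, and the shape of the path comes first. What kind of path does the calculation find? The path has a single stage. Its saddle point carries a single imaginary frequency of 424i cm-1.

How long is the new carbon-carbon contact there? The optimised structure has C1-C5 measuring 2.17 Å at the transition state, on the way to C1-C5 measuring 1.57 Å at the product end of the path. The blind forecast of 2.35 Å for C1-C5 at the transition state came out 0.18 Å too long.

And the contact at the oxygen end? Here the geometry shows O7-C9 measuring 2.11 Å, and then O7-C9 measuring 1.41 Å at the product end of the path. The blind forecast of 2.15 Å for O7-C9 at the transition state came out 0.04 Å too long, which counts as a hit.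

Lengths alone leave open how much bonding has happened, and that question needs a definition: by bond order is meant the Wiberg bond order in the IAO basis, by charge the IAO charge, at B3LYP-D3(BJ)/def2-SVP. The saddle point has a bond order of 0.41 for C1-C5 at the transition state and a bond order of 0.34 for O7-C9. C1-C5 has made 43% of its change in bond order, and O7-C9 has made 35% of its change in bond order. On average the two forming bonds stand at 39% of their change in bond order. The bonds already present need checking too, and the calculation has a bond order of 1.28 for C1-N4, a bond order of 1.41 for C5-C9 and a bond order of 1.17 for N4-O7. The pair of forming bonds shows a synchronicity of 0.90 at the transition state. The blind forecast that the transition state would be early holds: this is an early transition state.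

What does it cost to reach that geometry? The convention has to be fixed before any figure is trusted: unless the sentence names something else, read every energy as electronic energy at ωB97M-V/def2-TZVP on geometries from B3LYP-D3(BJ)/def2-SVP in the gas phase and every barrier as measured from the separated molecules. The path computed for this step runs through the exo saddle point, though the endo one is lower in energy. Endo and exo go by the alkene's methyl group here, and not by its ether group.

Which pair of orbitals lies closer? The gap from the HOMO of partner A to the LUMO of partner B at B3LYP-D3(BJ)/def2-SVP, 6.4 eV, is larger than the gap from the HOMO of partner B to the LUMO of partner A at B3LYP-D3(BJ)/def2-SVP, 5.6 eV. How much charge crosses between the molecules? Partner B has given up 0.05 e of charge at the transition state, and partner A has taken up 0.05 e of charge at the transition state.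

Next comes the price of bending each molecule into its saddle-point shape: the electronic distortion energy of partner A at B3LYP-D3(BJ)/def2-SVP in the gas phase, 20.6 kcal/mol, is larger than that of partner B, 15.6 kcal/mol. And what pays for that bending? The 20.6 kcal/mol of electronic energy to distort partner A, the 15.6 kcal/mol of electronic energy to distort partner B and the electronic interaction energy of -24.8 kcal/mol between them add up to the barrier of 11.4 kcal/mol in electronic energy above the separated molecules at B3LYP-D3(BJ)/def2-SVP in the gas phase.

What lies at the far end of the step? Between the two sides stands a reaction energy of -33.0 kcal/mol in electronic energy between the separate, relaxed molecules of the two sides at ωB97M-V/def2-TZVP//B3LYP-D3(BJ)/def2-SVP in the gas phase.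

How firm is the height of the barrier itself? A sceptic asks for more than one functional before accepting any figure. On the geometries optimised at B3LYP-D3(BJ)/def2-SVP, the saddle point's and those of the minima on both sides, the barrier in electronic energy above the separated molecules in the gas phase comes to 11.4 kcal/mol at B3LYP-D3(BJ)/def2-SVP, 13.4 kcal/mol at M06-2X/6-31G(d), 11.1 kcal/mol at PBE0-D3(BJ)/def2-SVP, 17.3 kcal/mol at ωB97X-D/6-311+G(d,p) and 17.0 kcal/mol at ωB97M-V/def2-TZVP. The blind forecast of 13.5 kcal/mol for the barrier in electronic energy above the separated molecules at ωB97M-V/def2-TZVP//B3LYP-D3(BJ)/def2-SVP in the gas phase came out 3.5 kcal/mol too low.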